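Let us start with what is drawn. Our reactant is `[H]/N=C(\N=C(\C)N)C(N)=O`, with labels `[H]/[N:6]=[C:5](\[N:9]=[C:10](\C)[NH2:8])[C:2](N)=O`. C5 is the centre of things: it carries the imine nitrogen N6, the carboxamide carbon C2, and the bridging nitrogen N9. N9 is doubly bonded to C10, and C10 bears a methyl group and the amino nitrogen N8, one of whose hydrogens is H8. C2 carries its own amino group and the carbonyl oxygen.

The products are `[H]/[N:8]=[C:10](\C)[N:9]=[C:5]=[NH:6]` and `N[CH:2]=O`. Reading one side against the other, C2-H8 forms, N8-H8 breaks and C2-C5 breaks. In the drawings C10-N8 rises to a double bond, C10-N9 drops to a single bond and C5-N9 rises to a double bond, so that N9, C5 and N6 end as a cumulated unit. H8, N8, C10, N9, C5 and C2 make up a six-membered ring at the transition state, and N6 stands outside it.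

What would one say from the structures alone? The forecaster reasoned that a carbonyl carbon should be a poor place to receive a hydrogen until its link to C5 has started to give way. It thought the splitting of one molecule into two, with a cumulated unit created, should make the step uphill, and that this would push the transition state toward the product side, so it expected a late one. For the height, the forecaster reasoned that fragmentations through such a ring would have a typical cost and that nothing here should help, so it guessed close to that typical figure. The forecaster argued that the bond from N8 to H8 would have to stretch before the bond from C2 to H8 could take shape. It pictured the carbon-carbon cleavage as something that would finish only beyond the top, so that the path would run as hydrogen shift and then fragmentation, in two stages.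

Now we walk the path, and we need our conventions on the board: barriers are counted from the minimum at the reactant end of the path; unless something else is named they are given in electronic energy, in the gas phase, at B3LYP-D3(BJ)/def2-SVP. And for the bonds, bond orders are Wiberg bond orders in the IAO basis and charges are IAO charges.

We look at the three bonds that form or break near the reactant end of the stretch: 4% into the stretch of the path in which the bonds change, the electronic energy at B3LYP-D3(BJ)/def2-SVP in the gas phase stands at 35.4 kcal/mol above the minimum at the reactant end of the path; C2-H8 is 2.07 Å long (bond order 0.02), N8-H8 is 1.01 Å long (0.86), C2-C5 is 1.91 Å long (0.69).

Where is the top? In the calculation, the transition state lies at 46% of the stretch of the path in which the bonds change. On its character, the blind forecast that the transition state would be late does not hold: judged by how far the bond changes have come, the transition state is central. At that summit we have a barrier of 70.6 kcal/mol in electronic energy above the minimum at the reactant end of the path at B3LYP-D3(BJ)/def2-SVP in the gas phase. The single point on the same geometry yields a barrier of 73.4 kcal/mol in electronic energy above the minimum at the reactant end of the path at ωB97M-V/def2-TZVP//B3LYP-D3(BJ)/def2-SVP in the gas phase. For the height, then: the blind forecast of 42.0 kcal/mol for the barrier in electronic energy above the minimum at the reactant end of the path at B3LYP-D3(BJ)/def2-SVP in the gas phase was 28.6 kcal/mol too low.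

How do the three bonds stand relative to one another at the top? There, C2-C5 is further along than N8-H8 at the transition state, and at the transition state, C2-H8 is less advanced than C2-C5. As to the two bonds to H8, the blind forecast that N8-H8 would change before C2-H8 along the path stays open: the calculation does not settle it.

Next we go past the summit and ask where H8 sits and how separate the two fragments are: 75% into the stretch of the path in which the bonds change, the electronic energy at B3LYP-D3(BJ)/def2-SVP in the gas phase stands at 52.6 kcal/mol above the minimum at the reactant end of the path; C2-H8 is 1.10 Å long (bond order 0.80), N8-H8 is 1.71 Å long (0.09), C2-C5 is 2.51 Å long (0.03).

The blind forecast that the path would run in two stages does not hold: the path runs in one stage.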